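Could you walk me through what changes in this tetrazole when it loses dinitrogen, and what the calculation says about the step?

Begin with the groups on the reacting atoms, in the reaction as drawn: `C[n:6]1[n:4][n:3][c:7](-c2ccc(Br)cc2)[n:1]1>>C[N-:6][N+:1]#[C:7]c1ccc(Br)cc1.[N:4]#[N:3]`. As drawn, from left to right, this step is a loss of dinitrogen from a 2-substituted tetrazole to a nitrile imine.

On the left stands one molecule, built on a five-membered ring of four nitrogens and one carbon, in the order N6, N4, N3, C7, N1. A methyl group sits on N6, and C7 carries a phenyl ring with a bromine atom para to its link to C7. N4, N3 and N1 bear no substituent.

On the right stand two molecules. One is dinitrogen, the pair N4 and N3 joined by a triple bond as drawn. The other is the nitrile imine, an open chain of N6, N1 and C7. In it, N6 bears a negative formal charge, N1 bears a positive formal charge, and C7-N1 is drawn as a triple bond.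

Two bonds of the ring are gone: C7-N3 breaks and N6-N4 breaks. No bond on the product side joins two atoms that were apart in the reactant.

Electronic energies in the gas phase are used throughout; each reaction energy is taken between the separate, relaxed molecules of the two sides; the two levels differ in how the energy is computed, not in the structures: the geometries are those of B3LYP-D3(BJ)/def2-SVP. At B3LYP-D3(BJ)/def2-SVP this step's reaction energy is 28.4 kcal/mol; at B3LYP-D3(BJ)/def2-TZVP it is 20.8 kcal/mol, a shift of -7.6 kcal/mol. Over 274 counted steps of this class, the shift has its median at -7.1 kcal/mol; -7.6 kcal/mol to -6.4 kcal/mol holds eight of ten; this step, one of those counted, lies at the lower end of that span. As to a further step of the class, its reaction energy at B3LYP-D3(BJ)/def2-SVP less 7.1 kcal/mol stands for the one at B3LYP-D3(BJ)/def2-TZVP, allowing 0.7 kcal/mol, that span's farthest reach from its median; it is the shift's spread that the margin measures: how near either level comes to the true value is another matter. For this step the rule yields 28.4 kcal/mol less 7.1 kcal/mol, that is 21.3 kcal/mol, against 20.8 kcal/mol at B3LYP-D3(BJ)/def2-TZVP; the two values lie 0.5 kcal/mol apart, inside the margin.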